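What did the forecaster think first on seeing `C[CH:3]1CNC(=O)[CH:7]1[C-:9]=[NH2+:6]>>C[CH:3]1CNC(=O)[CH:7]=[C:9]1[NH2:6]`? The forecaster pictured C9 as a carbene-like carbon with a lone pair and an empty orbital. It reasoned that the amino nitrogen would donate strongly into that orbital.

Check the drawing yourself. The ring on the left has five members: C3, a methylene carbon, a nitrogen, the carbonyl carbon and C7. C3 bears the methyl group, and C7 stands next to the carbonyl carbon. C9 lies outside that ring on C7 and carries N6, with a formal minus charge on C9 and a formal plus charge on N6. On the right the ring has six members, with C9 built into it between C3 and C7. So C3-C9 forms and C3-C7 breaks, C9-N6 drops to a single bond and C9-C7 rises to a double bond.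

What about the height of the barrier? The forecaster argued that the donation from nitrogen would make C9 less eager to accept the migrating carbon, and that this should push the barrier up. It expected two things to work the other way. The secondary carbon C3 should migrate readily. The carbonyl next to C7 should stabilise the negative character developing there as C3-C7 loosens. The forecaster judged these influences against each other and arrived at one figure for the barrier.

And the look of the transition state? The forecaster reasoned that the amino group on C9 would end up conjugated through the new double bond to the lactam carbonyl. It expected a strongly exothermic step, and it concluded that the transition state should come early. In the forecaster's view C3 would stay close to C7, with C3-C7 stretched only modestly and the C3-C9 contact still long.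

Now you can open the calculation. How does the path get from one end to the other? The path runs in one stage.

Take the breaking bond, where the calculation has C3-C7 at 1.55 Å at the reactant end of the path. At the saddle point you then meet C3-C7 at 2.00 Å at the transition state; the forecast of 1.85 Å for C3-C7 came out 0.15 Å too short, which counts as a hit.

Now turn to the new bond. The saddle point carries C3-C9 at 1.95 Å. The forecast of 2.05 Å for C3-C9 came out 0.10 Å too long, which counts as a hit. The path closes with C3-C9 at 1.52 Å at the product end of the path.

A word on measures: the bond orders are of Wiberg's kind, in the IAO basis and the charges are IAO charges, at B3LYP-D3(BJ)/def2-SVP. How far have the bonds come? The saddle point shows a bond order of 0.42 for C3-C9 at the transition state and a bond order of 0.47 for C3-C7. Beside them stand a bond order of 1.34 for C9-N6 and a bond order of 1.38 for C9-C7. Counted as progress, C3-C9 has made 42% of its change in bond order, and C3-C7 has made 52% of its change in bond order. The two forming and breaking bonds have made 47% of their change in bond order on average. The blind forecast that the transition state would be early does not hold: the saddle point is central.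

That leaves the energies. Unless something else is named, an energy here is an electronic energy at M06-2X/def2-TZVP on geometries from B3LYP-D3(BJ)/def2-SVP in the gas phase, and a barrier is counted from the minimum at the reactant end of the path. Start with the overall balance, where the calculation arrives at a reaction energy of -39.1 kcal/mol in electronic energy between the minima at the two ends of the path at M06-2X/def2-TZVP//B3LYP-D3(BJ)/def2-SVP in the gas phase. How high is the climb on the way there? The computed answer is a 41.2 kcal/mol barrier in electronic energy above the minimum at the reactant end of the path at M06-2X/def2-TZVP//B3LYP-D3(BJ)/def2-SVP in the gas phase. The blind forecast of 18.0 kcal/mol for the barrier in electronic energy above the minimum at the reactant end of the path at M06-2X/def2-TZVP//B3LYP-D3(BJ)/def2-SVP in the gas phase came out 23.2 kcal/mol too low.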